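A: The groups come straight off the drawing of the step: `CC(C)/[N:7]=[CH:5]/[CH:1]=[CH:8]\[O:2][SiH:4](C)C>>CC(C)[N:7](/[CH:5]=[CH:1]\[CH:8]=[O:2])[SiH:4](C)C`. An isopropyl group sits on N7, and N7 carries a double bond to C5. At the other end, O2 carries a dimethylsilyl group, whose silicon Si4 bears two methyl groups and one hydrogen.

B: What links the two ends?

A: Three carbons, C5, C1 and C8, each with one hydrogen. C1 and C8 share a double bond, and C5 and O2 stand cis across it. N7 has two neighbours on this side, the isopropyl carbon and C5, and O2 has two as well, C8 and Si4.

B: And the product side?

A: There Si4 sits on N7, which has three neighbours: the isopropyl carbon, C5 and Si4. O2 has C8 as its one neighbour, and the two form a carbonyl group. C5 and C1 now share a double bond, with N7 and C8 cis across it.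

B: Does anything happen to the groups themselves?

A: The two methyl groups and the hydrogen stay on Si4 on both sides, and the isopropyl group stays on N7. Both sides are drawn as neutral molecules, and the chain holds two double bonds on each side, at different places.

B: What has to happen at silicon, then?

A: Si4 leaves O2 and arrives on N7, at the far end of the chain of three carbons. N7-Si4 forms and O2-Si4 breaks.

B: How high is this step?

A: Energies are electronic, at B3LYP-D3(BJ)/def2-SVP; the barrier is counted from the minimum at the reactant end of the path; each number in a solvent rests on single points at the gas-phase geometries and is set against the gas phase; 0.5 kcal/mol or less counts as about the same.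

B: The calculation gives this step a barrier of 2.2 kcal/mol in the gas phase.

A: In acetonitrile the conductor-like model lowers the barrier by 1.4 kcal/mol and SMD lowers it by 1.2 kcal/mol.

B: In toluene the conductor-like model lowers the barrier by 0.7 kcal/mol and SMD lowers it by 0.4 kcal/mol: the second counts as about the same as in the gas phase.

A: Of the two solvents in the conductor-like model, acetonitrile gives the lower barrier, by 0.7 kcal/mol.

B: Charges are IAO charges.

A: The labelled atoms are the imine nitrogen N7, the imine carbon C5, the two alkene carbons C1 and C8, the oxygen O2 and the silicon Si4; at them N7-Si4 forms, O2-Si4 breaks, C5-C1 rises to a double bond, C8-O2 rises to a double bond, N7-C5 drops to a single bond and C1-C8 drops to a single bond.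

B: Signs aside, the labelled atoms bear about as much charge at the transition state as at the reactant end of the path.

A: Take 100 steps computed alike whose labelled atoms bear about as much charge, signs aside, at the transition state: acetonitrile in the conductor-like model lowers the barrier in 48 of them, leaves it about the same in 35 and raises it in 17; this step is among the 48 with the lower barrier; in SMD acetonitrile lowers this step's barrier.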